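Which bonds change in `[BH3-:7][NH3+:1].COc1cccc([C:6](C(F)(F)F)=[O:3])c1>>[BH2:7][NH2:1].COc1cccc([C@@H:6](C(F)(F)F)[OH:3])c1`, and how high is the barrier of this step?

Start with the bonds. Two have to be made, H1-O3 and H7-C6, and two have to be broken, H1-N1 and B7-H7. C6-O3 drops to a single bond in the same step. Now look at what that asks of each molecule, and take the boron compound `[BH3-:7][NH3+:1]` to begin with. Its boron atom B7 holds three hydrogens, its nitrogen atom N1 holds three hydrogens as well, and the two atoms are joined to each other. It is drawn with a formal minus charge on B7 and a formal plus charge on N1. H7 is one of the hydrogens on B7, and H1 is one of the hydrogens on N1.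

Turn to the other molecule, `COc1cccc([C:6](=[O:3])C(F)(F)F)c1`. It is a ketone: the carbonyl carbon C6 is double-bonded to O3 and carries a trifluoromethyl group and a benzene ring. A methoxy group stands on that ring, meta to the carbonyl carbon. So each end of the carbon-oxygen double bond receives one hydrogen: H7 travels from B7 to C6, and H1 travels from N1 to O3.

Follow the atoms to the other side. `COc1cccc([C@H:6]([OH:3])C(F)(F)F)c1` is the alcohol: O3 now carries the former H1, and C6 carries the former H7, O3, the trifluoromethyl group and the ring, four different groups, so C6 is a stereocentre, drawn with one configuration. `[BH2:7][NH2:1]` is what remains of the boron compound: B7 and N1 stay joined, each with two hydrogens, and the formal charges are gone as drawn. The methoxy group and the trifluoromethyl group come through as they were. Both hydrogens change places in the same step as written, so there is a single saddle point between the two sides.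

Each number in a solvent rests on single points at the gas-phase geometries, in electronic energy at B3LYP-D3(BJ)/def2-SVP, and is set against the gas phase; the barrier is counted from the complex of the two partners; up to 0.5 kcal/mol counts as about the same. The calculation finds a barrier of 8.6 kcal/mol in the gas phase. With the conductor-like model, acetonitrile raises the barrier by 1.9 kcal/mol; toluene raises it by 1.1 kcal/mol. With SMD, acetonitrile raises the barrier by 3.4 kcal/mol; toluene raises it by 1.6 kcal/mol. The two continuum models part most for acetonitrile: SMD gives a barrier 1.5 kcal/mol higher than the conductor-like model. By charge is meant the IAO charge. The named atoms are, as drawn, the nitrogen N1, the boron B7, the carbonyl carbon C6, the carbonyl oxygen O3 and the two hydrogens H1 and H7; at them H1-O3 and H7-C6 form, H1-N1 and B7-H7 break, and C6-O3 drops to a single bond. At the transition state the named atoms bear about as much charge, signs aside, as at the reactant end of the path. Of every 100 steps computed alike whose named atoms bear about as much charge, signs aside, at the transition state, acetonitrile in the conductor-like model lowers the barrier in 46, leaves it about the same in 36 and raises it in 18: this step is one of the 18 with the higher barrier; in SMD acetonitrile raises this step's barrier.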